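`CC(C)(C)O[C:5]1=[CH:3][CH2:8][S:9][CH:2]=[CH:1]1`

A tert-butoxy group sits on C5, bound through its oxygen, in the reaction as drawn: `CC(C)(C)O[C:5]1=[CH:3][CH2:8][S:9][CH:2]=[CH:1]1>>CC(C)(C)O/[C:5]([CH:3]=[CH2:8])=[CH:1]/[CH:2]=[S:9]`. The step drawn here, read from left to right, is a six-electron ring opening of a 2H-thiopyran, in which the bond from sulfur to the saturated ring carbon breaks, to an open-chain thiocarbonyl compound with a cis middle double bond. C5 carries no hydrogen and lies in the ring between C3 and C1. The ring sulfur S9 has two carbon neighbours: C8, the methylene carbon, and C2, which bears one hydrogen. C8 is joined on its other side to C3, and C2 to C1, and C3 and C1 each bear one hydrogen. The reactant has a six-membered ring in which C3-C5 and C1-C2 are the double bonds. S9-C8 breaks, which opens the ring. S9-C2 rises to a double bond, and S9 is now a terminal sulfur on C2. C8-C3 rises to a double bond, and C8 is now the methylene end of a vinyl group borne by C5. C5-C1 rises to a double bond. C3-C5 drops to a single bond. C1-C2 drops to a single bond. On geometries from B3LYP-D3(BJ)/def2-SVP throughout: electronic energies in the gas phase, with barriers from the reactant at its lowest located minimum. This step's barrier reads 19.4 kcal/mol at B3LYP-D3(BJ)/def2-SVP and 20.0 kcal/mol at B3LYP-D3(BJ)/def2-TZVP, a move by +0.6 kcal/mol. In its class 290 steps are computed alike, median move +0.3 kcal/mol; eight of ten of those steps lie between +0.1 kcal/mol and +0.7 kcal/mol: this step lies inside that span. The class's median move, +0.3 kcal/mol, is slight, and the allowance is what counts; take what B3LYP-D3(BJ)/def2-SVP gives for the barrier of a next step computed alike, add the class's median, and the result estimates the B3LYP-D3(BJ)/def2-TZVP barrier within an allowance of 0.4 kcal/mol: it held in eight of ten or more of these steps. Left as they are, this step's two barriers are 0.6 kcal/mol apart; counting the median in, the sum is 19.7 kcal/mol, the distance 0.3 kcal/mol: within the allowance. This step belongs to the 290 steps counted. On the same geometries the more reliable ωB97M-V/def2-TZVP gives this step a barrier of 27.9 kcal/mol.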